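`[H]/[N:3]=[C:5](/OCC=O)[CH3:6]`

Question: for the shift of the methyl carbon C6 from C5 to N3 in `[H]/[N:3]=[C:5](\[CH3:6])OCC=O`, follow the changing bonds along the path, locate the transition state and give the barrier.

The bonds change within a ring of three atoms: N3, C5 and C6. In the reactant, written with labels as `[H]/[N:3]=[C:5](/OCC=O)[CH3:6]`, C5 carries three neighbours. It is joined by a double bond to N3, which also bears a hydrogen. It holds the methyl carbon C6 by a single bond. Its third neighbour is the ether oxygen, whose chain runs on through a methylene group to an aldehyde group. The product is `O=CC[O+]=[C-:5][NH:3][CH3:6]`. There the methyl group stands on N3, and N3 keeps its hydrogen and its link to C5. C5 now has only two neighbours, N3 and the oxygen; it is drawn with a formal negative charge and a double bond to an oxygen with a formal positive charge. The aldehyde end of the chain is drawn the same on both sides.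

Reading the two structures against each other gives the list of changes. C6-N3 forms. C6-C5 breaks. C5-N3 drops to a single bond. C6 is the atom that moves, and N3 and C5 are the two ends between which it moves, so the three atoms close the ring at the transition state.

Three things are open. Where do the atoms stand, and what is the energy, near the start of the stretch in which the bonds change? Where in that stretch does the transition state lie? How high is the barrier?

Two conventions are needed to read the path. For the bonds, by bond order is meant the Wiberg bond order in the IAO basis. For the energies, energies are given in electronic energy at B3LYP-D3(BJ)/def2-SVP in the gas phase, unless something else is named, and a barrier is counted from the minimum at the reactant end of the path.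

The walk starts at the reactant end. The things to look at are the distance from C6 to N3, across the ring, and the length of the bond that still holds C6 on C5. The calculation gives that at 4% of the stretch of the path in which the bonds change the electronic energy at B3LYP-D3(BJ)/def2-SVP in the gas phase is 68.9 kcal/mol above the minimum at the reactant end of the path, with C6-N3 at 2.13 Å (bond order 0.08), C6-C5 at 1.69 Å (0.92).

The next thing to look at is the region of the summit, with the same two distances and the same two bond orders, read side by side. The calculation gives that at 49% of that stretch the energy is 102.1 kcal/mol, with C6-N3 at 1.87 Å (bond order 0.54), C6-C5 at 1.89 Å (0.48).

How many stages does the path have? According to the calculation, the path runs in one stage.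

Where does the transition state lie? The calculation finds that the transition state lies at 47% of the stretch of the path in which the bonds change, and judged by how far the bond changes have come, the transition state is central.

At what place does each of the two bonds of C6 reach the midpoint of its change? By the computed bond orders, C6-C5 reaches half of its change at 45% of the stretch of the path in which the bonds change, and C6-N3 reaches half of its change at 47% of that stretch.

How high is the climb? For the shift of the methyl group the calculation gives a barrier of 102.1 kcal/mol in electronic energy above the minimum at the reactant end of the path at B3LYP-D3(BJ)/def2-SVP in the gas phase. On the same geometries the second method gives a barrier of 98.8 kcal/mol in electronic energy above the minimum at the reactant end of the path at ωB97M-V/def2-TZVP//B3LYP-D3(BJ)/def2-SVP in the gas phase.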